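Which groups sit on and next to the reacting atoms of `COc1cccc([C:8](=[O:4])/[CH:2]=[C:1](/C)[O:9][CH:7]=O)c1>>COc1cccc(/[C:8]([O:4][CH:7]=O)=[CH:2]/[C:1](C)=[O:9])c1`? On the left, C8 carries an aromatic ring and is doubly bonded to O4, so these two atoms make up a ketone group. That ring bears a methoxy group meta to C8. C2 carries one hydrogen and is doubly bonded to C1. C1 bears a methyl group and O9. O9 is joined to C7, the carbon of a formyl group: C7 carries one hydrogen and a doubly bonded oxygen.

What stands on the right? The same atoms stand in a new arrangement, so the two molecules are isomers. C8 still carries the aromatic ring, but it now bears O4 through a single bond, and O4 is joined to the formyl carbon C7. C8 is doubly bonded to C2. C1 still carries its methyl group and is doubly bonded to O9, which makes up a ketone group at that end.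

As drawn, from left to right, this step is a 1,5-shift of an acyl group between the two oxygens of an enol ester of a 1,3-dicarbonyl compound.

Which bonds form and which break? One of each: O4-C7 forms and O9-C7 breaks. Both belong to the formyl carbon C7, which has a bond to one oxygen on the left and to the other oxygen on the right.

Which bonds change order in the chain between the two oxygens? That chain runs through O4, C8, C2, C1 and O9. C8-C2 rises to a double bond, and C1-O9 rises to a double bond. O4-C8 drops to a single bond, and C2-C1 drops to a single bond. All four changes belong to the same step.

What does the chain carry on both sides of the arrow? Its two carbon ends bear different groups: C8 bears the aromatic ring with its methoxy group, and C1 bears the methyl group. Between them, C2 bears its one hydrogen. The formyl group keeps its hydrogen and its doubly bonded oxygen on both sides.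

Energies are electronic, at B3LYP-D3(BJ)/def2-SVP in the gas phase, counted from the minimum at the reactant end of the path; how far a bond has come means the share made of its change in Wiberg bond order between the path's two ends. The step has a barrier of 10.2 kcal/mol and a reaction energy of +0.2 kcal/mol. The saddle point has O4-C7 at 1.67 Å (bond order 0.54) and O9-C7 at 1.68 Å (bond order 0.53).

51%: so far, on the mean, the two forming and breaking bonds have come at the saddle point; over 73 steps of the class, computed alike, the median is 50%, and the middle eight tenths run from 49% to 51%: this step lies at the upper edge of that span, within a point of its end. Of these steps the half with a reaction energy of +0.3 kcal/mol or under has its saddle points at a median of 50%, the other half at 51%: within a point of each other: in this class the two halves do not part; this step is of the half with the lower reaction energies. Three classes, computed alike and ordered by their median reaction energies, each with that median and, behind it, the median of how far the bonds have come at its saddle points: an epoxidation of an alkene by a peracid (the Prilezhaev reaction), 120 steps: -52.6 kcal/mol, 28%; a Wolff rearrangement, 90 steps: -23.2 kcal/mol, 40%; this step's class, 73 steps: +0.3 kcal/mol, 50%. Within one point of the median of this step's class: there lie eight of ten or more of its steps, and so much a next step of the class has to allow for. At the more reliable ωB97M-V/def2-TZVP the median reaction energy for the Wolff rearrangement would be about -33 kcal/mol in place of -23.2 kcal/mol.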